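`[H]/N=[C:3](/N)[N:4](O)[N:7]=[O:8]`

I start with the ring in which the bonds change. At the saddle point the reacting atoms C3, N4, N7 and O8 form a ring of four atoms. I read it off the reactant, `[H]/N=[C:3](/N)[N:4](O)[N:7]=[O:8]`. C3 is the amidine carbon. It carries an imine nitrogen, an amino group and N4. N4 carries a hydroxyl group and the nitroso nitrogen N7. N7 is doubly bonded to O8. That is the chain: C3, N4, N7, O8.

Now the product, `[H]/N=[C:3](/N)[O:8]/[N:7]=[N:4]/O`. C3 is attached to O8 here. The amidine group has moved from one end of the chain to the other end. I commit to the bond list. C3-O8 forms. N4-C3 breaks. N7-O8 drops to a single bond. N4-N7 rises to a double bond. The hydroxyl group stays on N4 throughout. The amidine part keeps its own atoms and bonds. One step, one migrating carbon, four atoms in the ring at the saddle point.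

Now I need an energy, and an energy needs a convention. Here energies are given in electronic energy at B3LYP-D3(BJ)/def2-SVP in the gas phase, unless something else is named, and a barrier is counted from the minimum at the reactant end of the path. The saddle point and the minima on both sides were optimised at B3LYP-D3(BJ)/def2-SVP. Every other level is a single point on those structures.

What is open? How high is the barrier for this migration? What does each of the other levels do to that number? How does the product end stand against the reactant end?

I take the shifts one level at a time, beginning with the nearest relative by name. In the calculation, going from B3LYP-D3(BJ)/def2-SVP to B3LYP/def2-SVP//B3LYP-D3(BJ)/def2-SVP, in electronic energy in the gas phase, moves the barrier, counted from the minimum at the reactant end of the path, by 0.2 kcal/mol, which counts as about the same. Next level. For this saddle point, going from B3LYP-D3(BJ)/def2-SVP to M06-2X/def2-TZVP//B3LYP-D3(BJ)/def2-SVP, in electronic energy in the gas phase, raises the barrier, counted from the minimum at the reactant end of the path, by 2.9 kcal/mol. Third level. Here going from B3LYP-D3(BJ)/def2-SVP to ωB97M-V/def2-TZVP//B3LYP-D3(BJ)/def2-SVP, in electronic energy in the gas phase, moves the barrier, counted from the minimum at the reactant end of the path, by 0.6 kcal/mol, which counts as about the same.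

Now the barriers themselves, same order. The geometry's own level yields a 34.4 kcal/mol barrier in electronic energy above the minimum at the reactant end of the path at B3LYP-D3(BJ)/def2-SVP in the gas phase. The single point next in line comes out as a 34.2 kcal/mol barrier in electronic energy above the minimum at the reactant end of the path at B3LYP/def2-SVP//B3LYP-D3(BJ)/def2-SVP in the gas phase. Then I note a 37.2 kcal/mol barrier in electronic energy above the minimum at the reactant end of the path at M06-2X/def2-TZVP//B3LYP-D3(BJ)/def2-SVP in the gas phase. The list closes with a 35.0 kcal/mol barrier in electronic energy above the minimum at the reactant end of the path at ωB97M-V/def2-TZVP//B3LYP-D3(BJ)/def2-SVP in the gas phase.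

The reaction energies get their own pass. The optimised minima yield a reaction energy of -1.8 kcal/mol in electronic energy between the minima at the two ends of the path at B3LYP-D3(BJ)/def2-SVP in the gas phase. Then comes a reaction energy of -2.5 kcal/mol in electronic energy between the minima at the two ends of the path at B3LYP/def2-SVP//B3LYP-D3(BJ)/def2-SVP in the gas phase. After that I have a reaction energy of -7.5 kcal/mol in electronic energy between the minima at the two ends of the path at M06-2X/def2-TZVP//B3LYP-D3(BJ)/def2-SVP in the gas phase. The remaining entry is a reaction energy of -7.4 kcal/mol in electronic energy between the minima at the two ends of the path at ωB97M-V/def2-TZVP//B3LYP-D3(BJ)/def2-SVP in the gas phase.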